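Note to self, one step to keep straight: `C[C:4](C)=[O+:2][O-:7].Brc1ccc(C[OH:9])cc1>>C[C:4](C)([O:2][OH:7])[O:9]Cc1ccc(Br)cc1`.

The forecaster thought that C4 would be a good electrophile and O7 a good proton acceptor in the same molecule. As drawn, from left to right, this step is a gas-phase addition of the O-H bond of a single water or alcohol molecule across a carbonyl oxide. Partner A is `C[C:4](C)=[O+:2][O-:7]`, which bears O2, C4 and O7, and partner B is `[OH:9]Cc1ccc(Br)cc1`, which bears H9 and O9.

Reading the drawing: C4 bears two methyl groups and is double bonded to O2, and O2 is bonded to O7. O2 carries a formal plus charge and O7 a formal minus charge. Partner B is built on a six-membered ring with bromine opposite a methylene group. That methylene group carries O9, and O9 carries H9. Going from left to right, C4-O9 forms, O7-H9 forms, O9-H9 breaks and C4-O2 drops to a single bond.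

The forecaster reasoned that the alcohol would be a weak nucleophile and also the proton donor. It reasoned that these two roles would reinforce each other. As O9 donated into C4, its proton should become more acidic. As O7 accepted that proton, C4 should become still more electrophilic. That mutual activation was expected to keep the barrier low. The two methyl groups were expected to stabilise the starting molecule and raise the barrier somewhat. The forecaster judged the net effect of the bromophenyl ring to be small. Even with a bound complex on the way, the saddle point should still lie above the separated molecules in electronic energy.

The forecaster reasoned that a strongly downhill step should have an early transition state. It pictured C4-O9 as still long at that point. It pictured H9 as still attached to O9, with O7-H9 also long. That geometry should sit much closer to the reactants than to the product.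

Time for the energies. Energies are given in electronic energy at ωB97M-V/def2-TZVP//B3LYP-D3(BJ)/def2-SVP in the gas phase, unless something else is named, and a barrier is counted from the separated molecules. Across the whole step, the calculation finds a reaction energy in electronic energy between the separate, relaxed molecules of the two sides at ωB97M-V/def2-TZVP//B3LYP-D3(BJ)/def2-SVP in the gas phase that comes to -43.9 kcal/mol. How high is the climb? From the complex, the step faces an 8.6 kcal/mol barrier in electronic energy above the complex of the two partners at ωB97M-V/def2-TZVP//B3LYP-D3(BJ)/def2-SVP in the gas phase. From the separated molecules, it has a -4.3 kcal/mol barrier in electronic energy above the separated molecules at ωB97M-V/def2-TZVP//B3LYP-D3(BJ)/def2-SVP in the gas phase. The blind forecast of 5.0 kcal/mol for the barrier in electronic energy above the separated molecules at ωB97M-V/def2-TZVP//B3LYP-D3(BJ)/def2-SVP in the gas phase came out 9.3 kcal/mol too high. The minus sign means that the saddle point lies below the separated molecules, which first bind to a complex 12.9 kcal/mol below them.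

What does reaching the saddle point cost each molecule? The electronic distortion energy of partner A at B3LYP-D3(BJ)/def2-SVP in the gas phase, 18.7 kcal/mol, is larger than that of partner B, 9.6 kcal/mol. Against that cost stands an electronic interaction energy of -36.5 kcal/mol between the two distorted partners at the transition state at B3LYP-D3(BJ)/def2-SVP in the gas phase. How far apart do the frontier orbitals lie? The list opens with the HOMO of partner A at -6.0 eV at B3LYP-D3(BJ)/def2-SVP and the LUMO of partner A at -1.6 eV at B3LYP-D3(BJ)/def2-SVP. Next come the HOMO of partner B at -6.6 eV at B3LYP-D3(BJ)/def2-SVP and the LUMO of partner B at -0.7 eV at B3LYP-D3(BJ)/def2-SVP. The gap from the HOMO of partner A to the LUMO of partner B at B3LYP-D3(BJ)/def2-SVP, 5.3 eV, is larger than the gap from the HOMO of partner B to the LUMO of partner A at B3LYP-D3(BJ)/def2-SVP, 5.0 eV.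

On to the geometry, and I start at carbon. The product has a C4-O9 distance of 1.42 Å at the product end of the path, and the optimised saddle point has a C4-O9 distance of 2.01 Å at the transition state. The forecast of 2.00 Å for C4-O9 came out 0.01 Å too short, which counts as a hit.

Now the proton's new neighbour. The product has an O7-H9 distance of 0.98 Å at the product end of the path, and the saddle point has an O7-H9 distance of 1.43 Å at the transition state. The forecast of 1.45 Å for O7-H9 came out 0.02 Å too long, which counts as a hit.

The bond that breaks goes with these two. The reactant end has an O9-H9 distance of 0.99 Å at the reactant end of the path, and the saddle point has an O9-H9 distance of 1.09 Å at the transition state. O9-H9 at the transition state, 1.09 Å, is shorter than O7-H9, 1.43 Å. The motion across the barrier belongs to a single imaginary frequency of 450i cm-1. Of the stretching of the three forming and breaking bonds in the imaginary mode, O7-H9 makes up 63%.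

Lengths alone leave the bonding open, so bond orders come next. Charges are IAO charges and bond orders are Wiberg bond orders in the IAO basis, at B3LYP-D3(BJ)/def2-SVP. For the two bonds being made, the saddle point has a C4-O9 bond order of 0.33 at the transition state and an O7-H9 bond order of 0.30. For the other two bonds, the saddle point has an O9-H9 bond order of 0.58 and a C4-O2 bond order of 1.33. Along the path the bonds change in one stage, and along the path O7-H9 and O9-H9 change together. At the transition state, O7-H9 and O9-H9 are about equally far along.

How far has each bond come? C4-O9 stands at 35% of its change in bond order at the transition state, O7-H9 stands at 25% of its change in bond order, and O9-H9 stands at 23% of its change in bond order. On average the three forming and breaking bonds stand at 28% of their change in bond order. The blind forecast that the transition state would be early holds: the saddle point is early.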